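A methyl group and a hydrogen sit on the diazo carbon, and a nitrogen carrying a methyl group and a phenyl ring sits on the nitrile carbon: `C[CH:3]=[N+:4]=[N-:7].CN(c1ccccc1)[C:9]#[N:2]>>CN(c1ccccc1)[C:9]1=[N:2][N:7]=[N:4][C@H:3]1C`. As drawn, from left to right, this step is a 1,3-dipolar cycloaddition of a diazo compound to a nitrile.

Take the diazo compound. C3 is its carbon, with the methyl group and the hydrogen, and it is double-bonded to N4, the middle nitrogen, which carries a formal plus charge. N7 is the end nitrogen, with a formal minus charge and no other substituent. Now the nitrile: C9 is triple-bonded to N2, an end nitrogen with nothing else on it, and the one other neighbour of C9 is the amino nitrogen, which holds the methyl group and the phenyl ring. That amino nitrogen carries no label as a reacting atom, and neither does anything on the phenyl ring.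

The labels pair the two ends of the diazo unit with the two ends of the nitrile. Two bonds form: C3-C9 between the carbons and N7-N2 between the nitrogens. C3-N4 drops to a single bond, and C9-N2 drops to a double bond. Between N4 and N7 the drawing shows a double bond on both sides of the arrow. At the saddle point the reacting atoms form a ring of five atoms.

The product holds a new ring through C3, C9, N2, N7 and N4, with no formal charge on any of them. C3 now bears the methyl group and the hydrogen as a stereocentre, and C9 bears the amino group.

Counted from the separated molecules: electronic energies, gas phase, geometries from B3LYP-D3(BJ)/def2-SVP throughout. Between B3LYP/def2-SVP and B3LYP-D3(BJ)/def2-SVP this step's barrier moves by -8.1 kcal/mol: from 24.2 kcal/mol to 16.1 kcal/mol. Eight of ten of the 47 steps of its class computed alike show a move between -8.7 kcal/mol and -5.2 kcal/mol, with a median of -6.6 kcal/mol: this step lies inside that span. What to allow for on a next step of this class computed alike: 2.1 kcal/mol around the barrier at B3LYP/def2-SVP with the class's median added, as in eight of ten or more of these steps. On this step itself 24.2 kcal/mol with the median added gives 17.6 kcal/mol, 1.5 kcal/mol from the 16.1 kcal/mol at B3LYP-D3(BJ)/def2-SVP: within that allowance; with nothing added the two barriers lie 8.1 kcal/mol apart; this step is one of the 47 steps counted.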